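On the left of `Br[C:7]([CH:5]=[C:2]=[O:4])=[O:10].C[C:9]#[CH:1]>>C[c:9]1[c:2](=[O:4])[cH:5][c:7](Br)[o:10][cH:1]1`, the reacting oxygen O10 is the carbonyl oxygen of an acid bromide: C7 carries it and a bromine. The other reacting atom of that molecule, C2, is the central carbon of a ketene, double-bonded to O4 and to C5, and C5 bears one hydrogen and links C2 to C7. The partner is propyne, whose triple bond joins C1, with its one hydrogen, to C9, with its methyl group. As drawn, from left to right, this step is a [4+2] cycloaddition of an alpha-oxoketene with an alkyne to a 4H-pyran-4-one. The product is a six-membered ring with one oxygen in the ring and a ketone group on it. Two new bonds close that ring: O10-C1 and C2-C9. C7-O10 drops to a single bond, C7-C5 rises to a double bond, C5-C2 drops to a single bond, and C1-C9 drops from a triple to a double bond. In the ring, the bromine-bearing C7 stands next to O10, and the methyl-bearing C9 next to the ketone carbon C2. Electronic energies in the gas phase are used throughout; a reaction energy is the difference between the separate, relaxed molecules of the two sides; one set of geometries, optimised at B3LYP-D3(BJ)/def2-SVP, serves both levels. At B3LYP-D3(BJ)/def2-SVP this step's reaction energy is -50.0 kcal/mol; at B3LYP-D3(BJ)/def2-TZVP it is -42.3 kcal/mol, a shift of +7.7 kcal/mol. Within the class, over 277 counted steps, the shift has its median at +7.7 kcal/mol; +7.0 kcal/mol to +8.8 kcal/mol holds eight of ten; among those counted, this step lies inside that span. With a further step of this class in hand, the reaction energy at B3LYP-D3(BJ)/def2-TZVP is estimated as the one at B3LYP-D3(BJ)/def2-SVP plus 7.7 kcal/mol, allowing 1.1 kcal/mol (how far the span above reaches from its median); that margin is on the change of level alone. Worked on this step, -50.0 kcal/mol plus 7.7 kcal/mol makes -42.3 kcal/mol: the value at B3LYP-D3(BJ)/def2-TZVP, to the tenth.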